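In `Brc1ccc([N+:9](=[CH2:4])[CH-:7]/[CH:3]=[CH:2]\[CH3:6])cc1>>Brc1ccc([N:9]([CH3:4])/[CH:7]=[CH:3]\[CH:2]=[CH2:6])cc1`, one bond has to be made, H6-C4, and one has to be broken, H6-C6. C4 is the methylene carbon on N9, and C6 is the methyl carbon at the far end of the chain N9, C7, C3, C2, C6. As drawn, from left to right, this step is a [1,6] shift of hydrogen from a methyl group, cis to the dipole on the far carbon of the vinyl group, to the methylene end of a vinyl azomethine ylide, giving an N-methyl-1-aminodiene.

In the drawing, the hydrogen does not change places alone. The chain is rewritten as well: C6-C2 rises to a double bond, C3-C7 rises to a double bond, C2-C3 drops to a single bond, and N9-C4 drops to a single bond. The formal charges on N9 and C7 of the reactant are gone in the product, and the para-bromophenyl group stands on N9 on both sides.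

The saddle point and the minima on both sides were optimised at B3LYP-D3(BJ)/def2-SVP, and each other level in this discussion is a single point on those geometries. Two questions stay open. How high is the barrier of this step at each level? By how much, and in which direction, does each single-point level differ from the level of the geometry?

Unless the sentence names something else, read every energy as electronic energy at B3LYP-D3(BJ)/def2-SVP in the gas phase and every barrier as measured from the reactant at its lowest located minimum. The level of the geometry itself gives a 5.2 kcal/mol barrier at B3LYP-D3(BJ)/def2-SVP in the gas phase, in electronic energy, above the reactant at its lowest located minimum. The first single point on these structures yields a 7.8 kcal/mol barrier at M06-2X/def2-TZVP//B3LYP-D3(BJ)/def2-SVP in the gas phase, in electronic energy, above the reactant at its lowest located minimum. The second single point yields a 7.0 kcal/mol barrier at ωB97X-D/def2-TZVP//B3LYP-D3(BJ)/def2-SVP in the gas phase, in electronic energy, above the reactant at its lowest located minimum.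

Now the step as a whole, from the charged reactant to the neutral product. The level of the geometry gives a -25.7 kcal/mol reaction energy at B3LYP-D3(BJ)/def2-SVP in the gas phase, in electronic energy, between the reactant and the product, each at its lowest located minimum. The first single point yields a -28.9 kcal/mol reaction energy at M06-2X/def2-TZVP//B3LYP-D3(BJ)/def2-SVP in the gas phase, in electronic energy, between the reactant and the product, each at its lowest located minimum. The second yields a -28.6 kcal/mol reaction energy at ωB97X-D/def2-TZVP//B3LYP-D3(BJ)/def2-SVP in the gas phase, in electronic energy, between the reactant and the product, each at its lowest located minimum.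

The comparison that remains concerns this one saddle point and nothing beyond it. Taking the single points in the same order, with B3LYP-D3(BJ)/def2-SVP as the reference, M06-2X/def2-TZVP//B3LYP-D3(BJ)/def2-SVP gives a barrier, counted from the reactant at its lowest located minimum, that is 2.6 kcal/mol higher, in electronic energy in the gas phase. Then, with B3LYP-D3(BJ)/def2-SVP as the reference, ωB97X-D/def2-TZVP//B3LYP-D3(BJ)/def2-SVP gives a barrier, counted from the reactant at its lowest located minimum, that is 1.8 kcal/mol higher, in electronic energy in the gas phase.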